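Groups at the reacting atoms, from the drawing. In the sulfine `C[C:9](C)=[S+:6][O-:1]`, C9 carries two methyl groups and a double bond to S6; S6 bears the formal plus charge and holds O1, which bears the formal minus charge. The other molecule, `FC(F)(F)[C:5]#[CH:4]`, is an alkyne with a triple bond between C5 and C4: the trifluoromethyl group sits on C5, and C4 carries one hydrogen. The product is `C[C:9]1(C)[S:6][O:1][C:5](C(F)(F)F)=[CH:4]1`.

The step drawn here, read from left to right, is a 1,3-dipolar cycloaddition of a sulfine (a thiocarbonyl oxide) to an alkyne.

Now the bonds, new ones to start with. C9-C4 forms, joining the carbon with the two methyl groups to the alkyne carbon with the hydrogen. O1-C5 forms, joining the oxygen to the alkyne carbon with the trifluoromethyl group. C9-S6 drops to a single bond. C4-C5 is triple in the alkyne and double in the product. No pair of atoms comes fully apart: what is gone is one bond of each multiple bond. The product has a five-membered ring, read round as C9, S6, O1, C5, C4. In that ring C9 has four single bonds, and S6 is bonded to C9 and O1 alone. Neither S6 nor O1 has a formal charge any more, and the product is neutral as drawn.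

The geometries come from B3LYP-D3(BJ)/def2-SVP and stay the same at both levels; reaction energies are differences between the separate, relaxed molecules of the two sides; all energies are electronic energies in the gas phase. This step's reaction energy is -57.1 kcal/mol at B3LYP/def2-SVP and -63.4 kcal/mol at B3LYP-D3(BJ)/def2-SVP: the reaction energy shifts by -6.3 kcal/mol. Among the 679 steps counted for this class, the median shift is -8.7 kcal/mol and eight of ten fall between -10.6 kcal/mol and -6.5 kcal/mol; this step is among those counted and lies over that span. For a further step of this class, the class's rule gives that step's reaction energy at B3LYP-D3(BJ)/def2-SVP as the one at B3LYP/def2-SVP less 8.7 kcal/mol, usually to within 2.2 kcal/mol, as far as that span reaches from the median; what the margin covers is the shift's spread among the counted steps, not the error of either level. On this step: -57.1 kcal/mol less 8.7 kcal/mol gives -65.8 kcal/mol; the calculation at B3LYP-D3(BJ)/def2-SVP has -63.4 kcal/mol, 2.4 kcal/mol away, outside the margin.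

How often such an estimate holds was counted on some computed cases of the class; for further cases it may hold less often.

The def2-SVP basis is too small for the bonds of oxidised sulfur. On the same geometries the more reliable ωB97M-V/def2-TZVP gives this step a reaction energy of -52.3 kcal/mol.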